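`Br/[CH:7]=[CH:3]/[CH:8]=[CH2:1].O=C1C=C(F)C(=O)[CH:9]=[CH:5]1`

What does a methyl group in place of bromine on C7 do to the barrier and to the transition state of this exo cycloaddition? The diene `[CH2:1]=[CH:8]/[CH:3]=[CH:7]/Br` carries bromine on C7, and the diene `[CH2:1]=[CH:8]/[CH:3]=[CH:7]/C` carries a methyl group on that same carbon. The partner in both members is the quinone `O=C1[CH:5]=[CH:9]C(=O)C(F)=C1`, with C5 and C9 as its reacting double bond and fluorine on the other ring double bond. C1 is the bare methylene end of the diene. The varied group sits directly on a reacting atom: C7-C9 forms at that carbon and C1-C5 forms at the methylene end. C5-C9, C3-C7 and C1-C8 each drop to a single bond, and C3-C8 rises to a double bond. The reacting atoms form a ring of six atoms on this exo path.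

From these structures the forecaster reasoned that the methyl group would act as a net donor. It expected this donation to raise the diene's occupied frontier orbital and to strengthen the interaction with the quinone. Bromine on the same carbon should withdraw more than its lone pair gives back, leaving a poorer donor and a wider frontier-orbital gap. The forecaster argued that bromine would leave C7 with partial positive character, the wrong polarity for attack on C9. The size of the two groups was expected to matter little. The forecaster concluded that the methyl member would have the lower barrier, and it guessed a figure for the gap.

The level is ωB97M-V/def2-TZVP//B3LYP-D3(BJ)/def2-SVP in the gas phase and the energies are given in electronic energy, unless something else is named; a barrier is counted from the separated molecules. For the order of the two members, the blind forecast that the methyl member would have the lower barrier holds: the barrier in electronic energy above the separated molecules at ωB97M-V/def2-TZVP//B3LYP-D3(BJ)/def2-SVP in the gas phase for the methyl member, 14.0 kcal/mol, is lower than that for the bromo member, 17.3 kcal/mol. In the calculation, the barrier in electronic energy above the separated molecules at ωB97M-V/def2-TZVP//B3LYP-D3(BJ)/def2-SVP in the gas phase of the bromo member lies 3.3 kcal/mol above that of the methyl member. The blind forecast of 2.0 kcal/mol for the gap by which the methyl member would lie below the other, both barriers taken in electronic energy above the separated molecules at ωB97M-V/def2-TZVP//B3LYP-D3(BJ)/def2-SVP in the gas phase, came out 1.3 kcal/mol too small, which counts as a hit.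

Now the transition states of the two members. By bond order is meant the Wiberg bond order in the IAO basis, at B3LYP-D3(BJ)/def2-SVP. The varied group sits on C7. The bond to ask about is C7-C9, then C1-C5. The two members are about the same in the mean share of their change in bond order that the two forming bonds have made, the share of its change in bond order that C1-C5 has made and the share of its change in bond order that C7-C9 has made, all at the transition state. Within the methyl member, at the transition state of the methyl member, C1-C5 is further along than C7-C9. As to the place on the path, the transition state is early in both members. On the evenness of the two new bonds, the synchronicity at the transition state of the bromo member, 0.81, is larger than that at the transition state of the methyl member, 0.75.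

The step ends at `O=C1C(F)=CC(=O)[C@H]2CC=C[C@H](Br)[C@@H]12` for the bromo member and at `C[C@@H]1C=CC[C@H]2C(=O)C=C(F)C(=O)[C@@H]12` for the methyl member. For these two ends, the reaction energy in electronic energy between the separate, relaxed molecules of the two sides at ωB97M-V/def2-TZVP//B3LYP-D3(BJ)/def2-SVP in the gas phase for the bromo member, -46.2 kcal/mol, is lower than that for the methyl member, -44.0 kcal/mol. Finally, for the two barriers, the barrier in electronic energy above the separated molecules at B3LYP-D3(BJ)/def2-SVP in the gas phase for the methyl member, 6.3 kcal/mol, is lower than that for the bromo member, 9.9 kcal/mol.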